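What stands on the reacting atoms of the bicyclic reactant `COC(=O)[C@@H]1[C@H](c2ccco2)[C@H:2]2[C:8](=O)[O:6][C@@H:4]1[CH:5]=[CH:1]2`? C2 carries one hydrogen, the carbonyl carbon C8, the alkene carbon C1, and a ring carbon bearing a furan ring, attached through the carbon next to the furan oxygen. C4 carries one hydrogen, the oxygen O6, the alkene carbon C5, and a ring carbon bearing a methyl ester group. These two substituted ring carbons are bonded to each other.

How are C8 and O6 held in the reactant? C8 bears a carbonyl oxygen and is single-bonded to O6, and the pair spans C2 and C4 as the two-atom bridge of a cyclic ester. The alkene C1 and C5 spans the same two atoms, and the two substituted ring carbons make the third bridge.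

What happens to this bicycle? The labelled reaction is `COC(=O)[C@@H]1[C@H](c2ccco2)[C@H:2]2[C:8](=O)[O:6][C@@H:4]1[CH:5]=[CH:1]2>>O=[C:8]=[O:6].COC(=O)[C@@H]1[C@H](c2ccco2)[CH:2]=[CH:1][CH:5]=[CH:4]1`. As drawn, from left to right, this step is a retro-Diels-Alder loss of carbon dioxide from the bicyclic adduct of a 2-pyrone and an alkene.

Which molecules stand on the product side? One is `O=[C:8]=[O:6]`, made up of C8, O6 and the carbonyl oxygen of C8. The other is `COC(=O)[C@H]1C=CC=C[C@H]1c1ccco1`, a cyclohexadiene: a six-membered carbon ring with the furan ring and the methyl ester group on two neighbouring saturated carbons.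

Which bonds are gone, and which are new? C2-C8 breaks, and C4-O6 breaks. No new bond joins atoms that were apart in the reactant. C2-C1 rises to a double bond, and C5-C4 rises to a double bond. C1-C5 drops to a single bond. O6-C8 rises to a double bond.

One set of geometries, optimised at B3LYP-D3(BJ)/def2-SVP, serves both levels; each reaction energy is taken between the separate, relaxed molecules of the two sides; all energies are electronic energies in the gas phase. This step's reaction energy reads -3.3 kcal/mol at B3LYP-D3(BJ)/def2-SVP and -2.2 kcal/mol at ωB97M-V/def2-TZVP; that is a shift of +1.1 kcal/mol. Over 384 counted steps of this class, the same change of level shifts the reaction energy by +1.5 kcal/mol in the median, by +0.7 kcal/mol to +2.7 kcal/mol in eight of ten; this step, one of those counted, lies inside that span. As to a further step of the class, its reaction energy at B3LYP-D3(BJ)/def2-SVP plus 1.5 kcal/mol stands for the one at ωB97M-V/def2-TZVP; the margin is 1.2 kcal/mol, that span's farthest reach from its median; such a margin covers the move from one level to the other and says nothing of the error left at the second. Worked on this step, -3.3 kcal/mol plus 1.5 kcal/mol makes -1.8 kcal/mol; the calculation at ωB97M-V/def2-TZVP has -2.2 kcal/mol; 0.4 kcal/mol apart, inside the margin.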